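Let us put on the board what the forecaster could see, and what not. It had the reaction, `[H]/[N:5]=[C:9](/[C:4](O)=[CH:1]\[CH3:10])[CH2:6]O>>O[CH3:6].O[C:4](=[C:9]=[NH:5])[CH:1]=[CH2:10]`, the list of bonds that change, the method and the medium. It had no energy, no length and no bond order from any calculation.

We read the drawing ourselves. The reactant `[H]/[N:5]=[C:9](/[C:4](O)=[CH:1]\[CH3:10])[CH2:6]O` carries a methyl group, C10, on the alkene carbon C1. C1 is doubly bonded to C4, which bears a hydroxyl group. C4 is joined to the imine carbon C9, and C9 carries the hydroxymethyl carbon C6. In this step H10 leaves the methyl carbon, and C10-H10 breaks. C6-H10 forms, and C6-C9 breaks. The pieces that come apart are methanol, `CO`, and `[CH2:10]=[CH:1][C:4](O)=[C:9]=[NH:5]`. In the drawing C10-C1 rises to a double bond, C4-C1 drops to a single bond, and C4-C9 rises to a double bond. Six of the named atoms make up the ring at the saddle point, and N5 stands outside that ring.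

Now the reasoning from the structures alone. The forecaster reasoned that a carbon-carbon single bond must be given up while a new bond to hydrogen is made at a saturated carbon. It argued that the departing fragment could offer nothing to stabilise the forming bond. It also expected the cumulated carbon-nitrogen unit left in the other fragment to cost extra energy. The two hydroxyl groups were thought to soften the developing charge separation, but the forecaster judged that they would not change the character of the step. From all this the forecaster concluded that the barrier should be a demanding one. The forecaster assumed a strongly endothermic step, and it inferred that the transition state should be late. It therefore pictured C6-C9 as stretched a good way at the saddle point. It expected H10 to have moved noticeably away from C10 by then.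

We turn to the optimised saddle point, beginning with the hydrogen. There we find C10-H10 measuring 1.30 Å at the transition state, against C10-H10 measuring 1.11 Å at the reactant end of the path. The blind forecast of 1.40 Å for C10-H10 at the transition state was 0.10 Å too long, which counts as a hit. The carbon-carbon bond comes next: the structure has C6-C9 measuring 2.57 Å, starting from C6-C9 measuring 1.52 Å at the reactant end of the path. For this distance, the blind forecast of 2.15 Å for C6-C9 at the transition state was 0.42 Å too short.

How far along are the bonds? A word on terms: by bond order is meant the Wiberg bond order in the IAO basis, by charge the IAO charge, at B3LYP-D3(BJ)/def2-SVP. In that measure C6-C9 has made 75% of its change in bond order at the transition state, while C10-H10 has made 42% of its change in bond order. For the new bond, C6-H10 has made 39% of its change in bond order. Across them, the three forming and breaking bonds have made 52% of their change in bond order on average. On the position of the saddle point along the path: the blind forecast that the transition state would be late does not hold: the transition state is central.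

That leaves the height. Our convention: the level is ωB97M-V/def2-TZVP//B3LYP-D3(BJ)/def2-SVP in the gas phase and the energies are given in electronic energy, unless something else is named; a barrier is counted from the minimum at the reactant end of the path. The calculation arrives at a barrier in electronic energy above the minimum at the reactant end of the path at ωB97M-V/def2-TZVP//B3LYP-D3(BJ)/def2-SVP in the gas phase that comes to 97.9 kcal/mol. Set against that number, the blind forecast of 58.0 kcal/mol for the barrier in electronic energy above the minimum at the reactant end of the path at ωB97M-V/def2-TZVP//B3LYP-D3(BJ)/def2-SVP in the gas phase was 39.9 kcal/mol too low.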